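`COCc1cccc[c:2]1-[c:8]1[n:5][o:1][c:3](=O)[o:4]1`

Let us begin with what sits around the reacting atoms: C2 is the aryl carbon that carries the heterocycle at C8, and the ring carbon beside C2 bears a methoxymethyl group. We put the whole step on the board: `COCc1cccc[c:2]1-[c:8]1[n:5][o:1][c:3](=O)[o:4]1>>COCc1cccc[c:2]1[N:5]=[C:8]=[O:4].O=[C:3]=[O:1]`. The step drawn here, read from left to right, is a loss of carbon dioxide from a dioxazolone to an isocyanate (the Lossen type).

The heterocycle is a five-membered ring. Reading the labels, we see C8 bonded to N5 and O4 and N5 bonded to O1, while C3 sits between O1 and O4 with a carbonyl oxygen of its own. C2-C8, N5-O1 and C3-O4 break, and C2-N5 forms. C8-O4 and O1-C3 each rise to a double bond. So the aryl group moves from C8 to N5, and C3 leaves with O1 and its carbonyl oxygen as carbon dioxide.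

What should this cost? The forecaster pictured a single asynchronous motion in which the nitrogen-oxygen bond must stretch before the aryl shift can help. From that picture one would expect a barrier of the kind that thermolysis at elevated temperature requires. The forecaster reasoned that the weak nitrogen-oxygen bond and two very stable linear products should make the step strongly downhill.

Before we write an energy on the board, a word on the count: barriers are counted from the reactant at its lowest located minimum; unless something else is named they are given in electronic energy, in the gas phase, at ωB97M-V/def2-TZVP//B3LYP-D3(BJ)/def2-SVP. The calculation gives a barrier in electronic energy above the reactant at its lowest located minimum at ωB97M-V/def2-TZVP//B3LYP-D3(BJ)/def2-SVP in the gas phase that comes to 44.4 kcal/mol. The blind forecast of 38.0 kcal/mol for the barrier in electronic energy above the reactant at its lowest located minimum at ωB97M-V/def2-TZVP//B3LYP-D3(BJ)/def2-SVP in the gas phase came out 6.4 kcal/mol too low.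

Now we walk through the kinds of energy at this one saddle point. Turning to zero-point energy, we write a barrier in electronic energy with zero-point energy above the reactant at its lowest located minimum at ωB97M-V/def2-TZVP//B3LYP-D3(BJ)/def2-SVP in the gas phase that comes to 41.1 kcal/mol. Enthalpy comes next, with a barrier in enthalpy above the reactant at its lowest located minimum at ωB97M-V/def2-TZVP//B3LYP-D3(BJ)/def2-SVP in the gas phase that comes to 41.8 kcal/mol. For the harmonic free energy we have a barrier in free energy (harmonic, 1 atm) above the reactant at its lowest located minimum at ωB97M-V/def2-TZVP//B3LYP-D3(BJ)/def2-SVP in the gas phase that comes to 40.1 kcal/mol.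

The treatment of low modes after Grimme places each vibration's entropy between that of a harmonic oscillator and that of a free rotor, closer to the rotor the softer the vibration, and it leaves zero-point energy and enthalpy harmonic. With that treatment we reach a barrier in free energy (low modes after Grimme, 1 atm) above the reactant at its lowest located minimum at ωB97M-V/def2-TZVP//B3LYP-D3(BJ)/def2-SVP in the gas phase that comes to 40.5 kcal/mol. For the other standard state we write a barrier in free energy (harmonic, 1 M) above the reactant at its lowest located minimum at ωB97M-V/def2-TZVP//B3LYP-D3(BJ)/def2-SVP in the gas phase that comes to 40.1 kcal/mol, and beside it a barrier in free energy (low modes after Grimme, 1 M) above the reactant at its lowest located minimum at ωB97M-V/def2-TZVP//B3LYP-D3(BJ)/def2-SVP in the gas phase that comes to 40.5 kcal/mol.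

From where do we count? So far every count has started from the reactant at its lowest located minimum. The minimum at the reactant end of the path is a starting point of its own, and from there we read a barrier in electronic energy above the minimum at the reactant end of the path at ωB97M-V/def2-TZVP//B3LYP-D3(BJ)/def2-SVP in the gas phase that comes to 43.0 kcal/mol.

Where does the step lead? The path ends with a reaction energy in electronic energy between the minima at the two ends of the path at ωB97M-V/def2-TZVP//B3LYP-D3(BJ)/def2-SVP in the gas phase that comes to -44.2 kcal/mol. We also have a reaction energy in electronic energy between the minima at the two ends of the path at B3LYP-D3(BJ)/def2-SVP in the gas phase that comes to -49.5 kcal/mol. We then write a reaction energy in electronic energy between the separate, relaxed molecules of the two sides at ωB97M-V/def2-TZVP//B3LYP-D3(BJ)/def2-SVP in the gas phase that comes to -39.9 kcal/mol. The blind forecast of -45.0 kcal/mol for the reaction energy in electronic energy between the separate, relaxed molecules of the two sides at ωB97M-V/def2-TZVP//B3LYP-D3(BJ)/def2-SVP in the gas phase came out 5.1 kcal/mol too low.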